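At the reactant end of the path there are two molecules, and no bond joins them. The reaction as drawn is `CC[C:5](C(=O)OC)=[N+:2]=[N-:3].c1coc([C:6]#[CH:9])c1>>CC[C@:5]1(C(=O)OC)[N:2]=[N:3][CH:9]=[C:6]1c1ccco1`.

One partner is a diazo compound, `CC[C:5](=[N+:2]=[N-:3])C(=O)OC`. Its C5 carries an ethyl group and a methyl ester group and is doubly bonded to N2, which bears the formal plus charge. N2 is doubly bonded in turn to the end nitrogen N3, which bears the formal minus charge. The other partner is an alkyne with a furan ring on it, `[CH:9]#[C:6]c1ccco1`. C6 is the alkyne carbon that bears the furan ring, and C9 is the alkyne carbon at the open end, bearing a hydrogen.

The step drawn here, read from left to right, is a 1,3-dipolar cycloaddition of a diazo compound to an alkyne.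

Now read the product. C5 is bonded to C6 and N3 to C9, so two new bonds form and a ring of five atoms closes, running C5, N2, N3, C9, C6. C5 keeps its ethyl and ester groups and has four single bonds in the drawing, so C5-N2 drops to a single bond. C6-C9, a triple bond on the left, is drawn as a double bond in the ring, and the furan ring stays on C6.

The drawing leaves open how high the climb is, where its top lies and how far the two new bonds have come there. Some ground rules for the numbers: what follows is electronic energy at B3LYP-D3(BJ)/def2-SVP in the gas phase, with each barrier counted from the complex of the two partners, wherever nothing else is named. For the bonds, the bond orders are of Wiberg's kind, in the IAO basis.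

Take C5-C6 and N3-C9, the two gaps that have to close, on the climb. 24% into the stretch of the path in which the bonds change, the electronic energy at B3LYP-D3(BJ)/def2-SVP in the gas phase stands at 19.8 kcal/mol above the complex of the two partners; C5-C6 is 2.46 Å long (bond order 0.16), N3-C9 is 2.25 Å long (0.21).

How high is the top? The calculation gives a barrier that comes to 21.2 kcal/mol in electronic energy above the complex of the two partners at B3LYP-D3(BJ)/def2-SVP in the gas phase. Next to that stands a barrier that comes to 23.4 kcal/mol in electronic energy above the complex of the two partners at ωB97M-V/def2-TZVP//B3LYP-D3(BJ)/def2-SVP in the gas phase.

Where does the transition state lie? The transition state comes at 35% of the stretch of the path in which the bonds change. In the optimised structure there, the reacting atoms form a ring of five atoms, and the carbonyl group on C5 is s-trans: its oxygen lies on the side of its bond to C5 away from the double bond C5-N2.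

How far have the two forming bonds come at that point? At the transition state the two forming bonds stand, on average, at 28% of their change in bond order; under 40% counts as early and over 60% as late, so it is early; the per cent of the stretch measures something else, the place on the way. The path has a single stage.

Now C5-C6 and N3-C9 once more, on the descent. 73% into the stretch of the path in which the bonds change, the electronic energy at B3LYP-D3(BJ)/def2-SVP in the gas phase stands at 2.4 kcal/mol below the complex of the two partners; C5-C6 is 1.93 Å long (bond order 0.72), N3-C9 is 1.68 Å long (0.88). From the point at 73% of that stretch the energy has 38.2 kcal/mol yet to fall to the minimum at the product end of the path. The step comes out with a -40.6 kcal/mol reaction energy in electronic energy between the minima at the two ends of the path at B3LYP-D3(BJ)/def2-SVP in the gas phase.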